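Which bonds have to be made and broken to carry `COC[C:4](=[O:8])[N-:7][N+:9]#[C:3]c1ccccc1>>COC[c:4]1[o:8][c:3](-c2ccccc2)[n:9][n:7]1` from left to right?

As drawn, from left to right, this step is a ring closure of an N-acyl nitrile imine to a 1,3,4-oxadiazole. Take the bonds one at a time, and keep the labels in view. One bond forms, C3-O8, and no bond breaks outright. Three further bonds change their order: C4-O8 drops to a single bond, C3-N9 drops to a double bond from the triple bond of the drawing, and N7-C4 rises to a double bond.

To see where those atoms stand, read the reactant from its left end. A methoxy group sits on a methylene carbon, and that methylene carbon is joined to C4. So C4 bears a methoxymethyl group. C4 is a carbonyl carbon, with a double bond to O8 and a single bond to N7. N7 has no hydrogen and carries the formal negative charge. Its neighbour N9 carries the formal positive charge, and the molecule as a whole is neutral. N9 is tied to C3 by the triple bond, and C3 bears the phenyl group directly.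

Now trace the atoms in sequence: O8, C4, N7, N9, C3. That is an open chain of five atoms, and O8 and C3 are its two ends. The new bond C3-O8 joins those ends, so a ring closes. No hydrogen changes place, and the two nitrogens stay bonded to each other.

What is new in `COC[c:4]1[o:8][c:3](-c2ccccc2)[n:9][n:7]1` is the five-membered ring: O8 now links C3 and C4, and the formal charges on N7 and N9 are gone. C3 still bears the phenyl group, and C4 still bears the methoxymethyl group.

Both barriers count from the reactant at its lowest located minimum, at B3LYP-D3(BJ)/def2-SVP, with geometries and harmonic frequencies of that level, as an ideal gas at 298.15 K and 1 atm; in this class one molecule passes through the saddle point. A Gibbs free energy of activation adds to the electronic barrier the changes in zero-point energy, thermal enthalpy and, times minus the temperature, entropy. A correction of +0.5 kcal/mol leads from 6.6 kcal/mol in electronic energy to 7.1 kcal/mol in free energy. By itself the entropy term is +1.4 kcal/mol: on one molecule's way to the saddle point, translation and nearly all rotation stay as they were. 97 reactions of the class are counted: their median correction is +0.8 kcal/mol, and four of five run from +0.4 kcal/mol to +1.4 kcal/mol; here it lies inside that range. What to try on a further reaction of the class: add 0.8 kcal/mol, allow a margin of 0.6 kcal/mol; at least four cases in five stayed inside that. Here: 6.6 kcal/mol plus 0.8 kcal/mol makes 7.4 kcal/mol, against 7.1 kcal/mol computed: 0.3 kcal/mol apart, inside the margin.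

How often such an estimate holds was counted on some computed cases of the class; for further cases it may hold less often.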